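What could the forecaster see, and what not? It saw the drawn structures, the bonds that change, the level and the medium; it saw no number of the calculation. The reaction as drawn is `N=[C:3]=[CH2:4].C[CH2:7][NH:6]N>>[H]/N=[CH:3]\[CH3:4].C/[CH:7]=[N:6]/N`. Partner A is `C[CH2:7][NH:6]N`, which bears H6, C7, N6 and H7, and partner B is `[CH2:4]=[C:3]=N`, which bears C3 and C4. In partner A, C7 carries a methyl group and N6 carries an amino group. In partner B, C3 is the central carbon and C4 the methylene end. The drawing demands that C3-H7 and C4-H6 form while C7-H7 and N6-H6 break. C7-N6 rises to a double bond and C4-C3 drops to a single bond. H7 leaves C7 for C3, H6 leaves N6 for C4, and the reacting atoms C7, H7, C3, C4, H6 and N6 make up a ring of six atoms at the transition state.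

What has to be known first is how hard these two transfers are, and the drawing alone can only suggest an answer. The forecaster reasoned that the carbon-hydrogen bond on C7 was strong and, mistakenly, that it was not weakened beforehand, though the lone pair on the neighbouring N6 does weaken it somewhat. It reasoned that the transfer of H7 to C3 would have hydride character and be the harder of the two. The forecaster expected the transfer of H6 to C4 to be acid-base-like. The forecaster concluded that the stiff cleavage would keep the barrier up, and it guessed a figure for the climb. The harder transfer should leave C7-H7 stretched more than N6-H6 at the transition state, and N6-H6 should be only moderately elongated. The forecaster expected a clearly exothermic step with a large driving force. That driving force and the stiff cleavage should make the transition state central.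

Each of these claims needs its own test. Does the path break into stages? The path runs in one stage. The transition state has a single imaginary frequency of 1637i cm-1. Which bonds carry that motion? Of the stretching of the four forming and breaking bonds in the imaginary mode, C4-H6 makes up 40%, and of the stretching of the four forming and breaking bonds in the imaginary mode, N6-H6 makes up 39%.

How long is C7-H7 at each end of the question? The calculation has C7-H7 measuring 1.12 Å at the reactant end of the path and C7-H7 measuring 1.26 Å at the transition state. The forecast of 1.38 Å for C7-H7 came out 0.12 Å too long. The nitrogen side must pass the same check. For this bond the optimised structures give N6-H6 measuring 1.02 Å at the reactant end of the path and N6-H6 measuring 1.30 Å at the transition state. The forecast of 1.24 Å for N6-H6 came out 0.06 Å too short, which counts as a hit. But the guess that C7-H7 would be stretched more than N6-H6 does not hold: N6-H6 is the more stretched. And what of the two bonds that form? C3-H7 at the transition state, 1.52 Å, is longer than C4-H6, 1.37 Å.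

Next comes energy. The level is B3LYP-D3(BJ)/def2-SVP in the gas phase and the energies are given in electronic energy, unless something else is named; a barrier is counted from the complex of the two partners. What does it cost to bend each partner into shape? Partner A needs 43.6 kcal/mol of electronic energy to distort partner A into its transition-state shape at B3LYP-D3(BJ)/def2-SVP in the gas phase. Partner B needs 23.5 kcal/mol of electronic energy to distort partner B into its transition-state shape at B3LYP-D3(BJ)/def2-SVP in the gas phase. The two partners then meet with an electronic interaction energy of -29.6 kcal/mol between the two distorted partners at the transition state at B3LYP-D3(BJ)/def2-SVP in the gas phase. The 43.6 kcal/mol of electronic energy to distort partner A, the 23.5 kcal/mol of electronic energy to distort partner B and the electronic interaction energy of -29.6 kcal/mol between them add up to the barrier of 37.5 kcal/mol in electronic energy above the separated molecules at B3LYP-D3(BJ)/def2-SVP in the gas phase. Where do the two ends of the step stand against each other? The calculation has a reaction energy in electronic energy between the minima at the two ends of the path at B3LYP-D3(BJ)/def2-SVP in the gas phase that comes to -18.7 kcal/mol. And how high is the climb from the complex? The calculation arrives at a barrier in electronic energy above the complex of the two partners at B3LYP-D3(BJ)/def2-SVP in the gas phase that comes to 44.6 kcal/mol, and the blind forecast of 33.0 kcal/mol for the barrier in electronic energy above the complex of the two partners at B3LYP-D3(BJ)/def2-SVP in the gas phase came out 11.6 kcal/mol too low. Keep basis-set superposition in mind: with a double-zeta basis, partners that sit close use each other's basis functions, so the complex and the saddle point both come out a few kcal/mol too low relative to the separated molecules.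

What common measure can set unlike bonds side by side? By bond order is meant the Wiberg bond order in the IAO basis, by charge the IAO charge. Does charge pass between the partners on the way? Partner A has given up 0.13 e of charge at the transition state, and partner B has taken up 0.13 e of charge at the transition state. Which pair of frontier orbitals stands closer? The gap from the HOMO of partner B to the LUMO of partner A, 8.0 eV, is larger than the gap from the HOMO of partner A to the LUMO of partner B, 6.0 eV.

The two bonds that break show a bond order of 0.60 for C7-H7 at the transition state and a bond order of 0.46 for N6-H6. For the two that form, the bond order of C4-H6 at the transition state, 0.46, is larger than that of C3-H7, 0.32. The two heavy-atom bonds of the ring show a bond order of 1.25 for C7-N6 at the transition state and a bond order of 1.33 for C4-C3. At the transition state, N6-H6 and C4-H6 are about equally far along. The four forming and breaking bonds have made 42% of their change in bond order on average at the transition state. On the place of the transition state along the path, the blind forecast that the transition state would be central holds: the transition state is central. With the geometries unchanged, a better level, ωB97M-V/def2-TZVP, gives this step a barrier of 52.5 kcal/mol above the complex of the two partners.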